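`C=C[N:4]=[N+:9]=[N-:3].CC/[CH:7]=[CH:6]/C`

A vinyl group sits on N4 of the azide, and N9 links N4 to the bare terminal N3. On the alkene, a methyl group sits on C6 and an ethyl group sits on C7. The step as drawn is `C=C[N:4]=[N+:9]=[N-:3].CC/[CH:7]=[CH:6]/C>>C=C[N:4]1[N:9]=[N:3][C@@H:6](C)[C@@H:7]1CC`. As drawn, from left to right, this step is a 1,3-dipolar cycloaddition of an azide to an alkene. N4-C7 and N3-C6 are the new bonds. C7-C6 drops to a single bond, and N4-N9 drops to a single bond. The product holds a ring of five atoms.

How high a barrier can be read from these structures? The forecaster reasoned that the frontier orbitals of the two molecules were poorly matched. The alkyl groups at both forming bonds should push the barrier up. The forecaster expected a slight extra cost from the vinyl group slipping partly out of conjugation at N4.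

What should the step release? The forecaster reasoned that two pi bonds would be traded for two new sigma bonds. The lost vinyl conjugation and the adjacent alkyl groups should temper that gain.

What is the height of the saddle point? Energies are given in electronic energy at ωB97M-V/def2-TZVP//B3LYP-D3(BJ)/def2-SVP in the gas phase and a barrier is counted from the separated molecules, unless something else is named. The calculation finds a barrier that comes to 20.5 kcal/mol in electronic energy above the separated molecules at ωB97M-V/def2-TZVP//B3LYP-D3(BJ)/def2-SVP in the gas phase. The blind forecast of 27.0 kcal/mol for the barrier in electronic energy above the separated molecules at ωB97M-V/def2-TZVP//B3LYP-D3(BJ)/def2-SVP in the gas phase was 6.5 kcal/mol too high.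

Does that height depend on the kind of energy? Adding the vibrational zero point leaves a barrier that comes to 21.6 kcal/mol in electronic energy with zero-point energy above the separated molecules at ωB97M-V/def2-TZVP//B3LYP-D3(BJ)/def2-SVP in the gas phase. Enthalpy brings a barrier that comes to 21.1 kcal/mol in enthalpy above the separated molecules at ωB97M-V/def2-TZVP//B3LYP-D3(BJ)/def2-SVP in the gas phase. The harmonic free energy brings a barrier that comes to 33.6 kcal/mol in free energy (harmonic, 1 atm) above the separated molecules at ωB97M-V/def2-TZVP//B3LYP-D3(BJ)/def2-SVP in the gas phase. Treating the low modes after Grimme brings a barrier that comes to 34.5 kcal/mol in free energy (low modes after Grimme, 1 atm) above the separated molecules at ωB97M-V/def2-TZVP//B3LYP-D3(BJ)/def2-SVP in the gas phase.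

What remains is the reference state. The standard state of a dissolved species is the reference concentration at which its free energy is counted. With the harmonic treatment, this choice yields a barrier that comes to 31.7 kcal/mol in free energy (harmonic, 1 M) above the separated molecules at ωB97M-V/def2-TZVP//B3LYP-D3(BJ)/def2-SVP in the gas phase. With the low modes after Grimme, it yields a barrier that comes to 32.6 kcal/mol in free energy (low modes after Grimme, 1 M) above the separated molecules at ωB97M-V/def2-TZVP//B3LYP-D3(BJ)/def2-SVP in the gas phase.

Where does the step lead? The path shows a -24.3 kcal/mol reaction energy in electronic energy between the minima at the two ends of the path at B3LYP-D3(BJ)/def2-SVP in the gas phase. The same path also shows a -28.3 kcal/mol reaction energy in electronic energy between the minima at the two ends of the path at ωB97M-V/def2-TZVP//B3LYP-D3(BJ)/def2-SVP in the gas phase. The two sides give a -35.0 kcal/mol reaction energy in electronic energy between the separate, relaxed molecules of the two sides at ωB97M-V/def2-TZVP//B3LYP-D3(BJ)/def2-SVP in the gas phase. The blind forecast of -21.0 kcal/mol for the reaction energy in electronic energy between the separate, relaxed molecules of the two sides at ωB97M-V/def2-TZVP//B3LYP-D3(BJ)/def2-SVP in the gas phase was 14.0 kcal/mol too high.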